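Student: In this step, `C(c1[nH]c2ncc(cc2c1)NC(=O)c1ccccc1Br)[N:9](CCC[CH2:2][Br:5])C[C@H]1CCCO1>>O=C(c1ccccc1Br)Nc1cnc2c(c1)cc(C[N+:9]1(CCC[CH2:2]1)C[C@H]1CCCO1)[nH]2.[Br-:5]`, how large is the barrier, and how long are the two changing bonds at the transition state?

Tutor: The forecaster thought that N9 would attack C2 from the back and expel bromide to close a five-membered ammonium ring. What happens here is a displacement of bromide by an amine of the same chain, which closes a ring. The drawn change is plain: N9-C2 forms and C2-Br5 breaks.

Let us go through the forecaster's reasoning patiently. The forecaster reasoned that two neutral ends would become a cation and a bromide anion. In the gas phase only the molecule itself could stabilise that charge separation, and the forecaster judged that this would push the barrier up. Other features should pull the other way. The tether should remove the need to bring two partners together. The forecaster assumed a fairly electron-rich nitrogen, and it thought the large polarisable framework would help with the growing charges. The forecaster argued that the four-carbon tether would keep the attack angle from being linear. The five-membered closure should also cost a little. From these points the forecaster inferred a figure for the barrier.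

The forecaster then turned to the geometry. It expected a stretched C2-Br5 at the saddle point, with ionic character in that stretch. N9-C2 should be longer there than a finished ammonium bond. The forecaster reasoned that the ring would hold N9 closer to C2 than the departure of bromide alone would suggest.

Now to the calculation. Both energies and geometries were taken from a neural network potential named OrbMol v2. The zero is the minimum at the start of the path, in gas-phase electronic energy.

For the step as a whole, the computation gives a reaction energy that comes to -4.6 kcal/mol between the minima at either end, where the products remain together as an ion pair. The climb itself comes out as a barrier of 24.7 kcal/mol. The blind forecast of 21.0 kcal/mol for the barrier was 3.7 kcal/mol too low. The barrier is that of one initial conformer.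

Let us look at the two bonds one at a time. GFN2-xTB gave the Wiberg bond orders. Take the new bond, N9-C2. The product shows N9-C2 at 1.53 Å at the product end. The saddle point carries a bond order of 0.32 for N9-C2 in the transition state. That same structure has N9-C2 at 2.05 Å at the saddle point. The forecast of 2.05 Å for N9-C2 proved right to the printed digit.

Now take the bond that breaks, C2-Br5. The reactant shows C2-Br5 of length 1.95 Å in the path's first minimum. The saddle point carries a bond order of 0.57 for C2-Br5 at the saddle. The optimised structure there has a C2-Br5 separation of 2.47 Å in the transition structure. The forecast of 2.55 Å for C2-Br5 ended up 0.08 Å too long. The potential was built to copy ωB97M-V in def2-TZVPD.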